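`C=C[C:9]#[N+:3][O-:5].O=[N+]([O-])/[CH:1]=[CH:6]/C1CC1`

C9-C1 and O5-C6 are the two bonds to make, and as drawn no bond breaks. In the same step C9-N3 drops from a triple to a double bond, and C1-C6 drops to a single bond. That covers the bookkeeping; now for what sits where.

One molecule is `C=C[C:9]#[N+:3][O-:5]`. Its working part is a chain of three atoms, C9, N3 and O5. C9 is triple-bonded to N3, N3 carries the formal plus charge, and O5 carries the formal minus charge. The one substituent is a vinyl group on C9, so a carbon-carbon double bond stands right next to that carbon.

The other molecule is `O=[N+]([O-])/[CH:1]=[CH:6]/C1CC1`. Its double bond runs between C1 and C6, and each of these carbons holds one hydrogen and one substituent. C1 bears the nitro group and C6 bears a cyclopropyl ring, and the two groups are drawn trans across the double bond.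

At the transition state the reacting atoms form a ring of five atoms: C9, N3, O5, C6 and C1.

The product is `C=C[C:9]1=[N:3][O:5][C@H:6](C2CC2)[C@H:1]1[N+](=O)[O-]`. It contains a five-membered ring with one nitrogen and one oxygen in it. Going round from C9: N3, O5, C6, C1, then back to C9. The vinyl group stays on C9, outside the ring and untouched as drawn. The cyclopropyl ring stays on C6, the ring carbon bonded to O5. The nitro group stays on C1, the ring carbon between C6 and C9. C1 and C6 each keep their hydrogen, and both are drawn as stereocentres. The formal charges on N3 and O5 are gone, so the nitro group holds the only charges left in the drawing.

37 reactions that we have computed ourselves make up a card of this reaction's class: each, as drawn, a 1,3-dipolar cycloaddition of a nitrile oxide to an alkene, each with a path that joins its two ends; all of them pair a nitrile oxide with an (E)-1,2-disubstituted alkene, come from parent structures in which the group on the nitrile oxide's carbon and the (E) group on the beta carbon of the nitroalkene are varied, and have 13 to 16 non-hydrogen atoms in all. The level is ωB97M-V/def2-TZVP//B3LYP-D3(BJ)/def2-SVP in the gas phase, the energies are electronic, and a barrier counts from the separated molecules. The card's barriers have a median of 11.5 kcal/mol; eight of ten lie between 8.7 kcal/mol and 14.1 kcal/mol. The card's test on itself: each member is left out in turn and given the median of the others; the mean absolute error is 1.8 kcal/mol, and 65% of the estimates lie within two kcal/mol. Left out in its turn, this reaction is given 11.5 kcal/mol. Computed for this reaction itself, the barrier is 12.0 kcal/mol. That lies inside the span of the card's middle eight tenths. At 0.5 kcal/mol too low, the estimate's miss is smaller than the card's mean error of 1.8 kcal/mol. At the saddle point, for C9-C1 eight of ten of the card's reactions have 2.10 Å to 2.23 Å, the card estimates 2.18 Å, and the calculation gives 2.19 Å; for O5-C6 eight of ten of the card's reactions have 2.22 Å to 2.42 Å, the card estimates 2.31 Å, and the calculation gives 2.23 Å. By how far its bonds have changed, this is an early transition state.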